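`Br/[CH:9]=[CH:4]/[CH:5]=[CH2:3].CC(C)[CH:6]=[O:7]>>CC(C)[C@@H:6]1[C@@H:9](Br)[CH:4]=[CH:5][CH2:3][O:7]1`

`[CH2:9]=[CH:4][CH:5]=[CH2:3].CC(C)[CH:6]=[O:7]>>CC(C)[C@H:6]1[CH2:9][CH:4]=[CH:5][CH2:3][O:7]1`

The two reactions drawn here belong to one class: read from left to right, each is a hetero-Diels-Alder reaction of a diene with a heterodienophile.

What stays the same in the bromo member and the hydrogen member is the heterodienophile: one aldehyde, whose carbonyl carbon C6 is double-bonded to O7 and carries an isopropyl group and a hydrogen. The diene in each member has the four-carbon chain C9, C4, C5, C3, with double bonds at C9-C4 and C5-C3 joined by the single bond C4-C5, and C3 is a terminal methylene. Two bonds form in each reaction: C9-C6, between one end of the diene and the carbonyl carbon, and C3-O7, between the other end and the carbonyl oxygen. C9-C4, C5-C3 and C6-O7 each drop to a single bond, and C4-C5 rises to a double bond. The one group that is changed stands on C9. In the hydrogen member this end of the diene is a methylene, and the diene is butadiene; in the bromo member a bromine takes the place of one hydrogen there. The group therefore sits directly on an atom that gains a bond. Each product is a six-membered ring of O7, C3, C5, C4, C9 and C6, with its double bond at C4-C5 and the isopropyl group on C6. The ring of the bromo member carries bromine on C9, beside C6.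

All barriers here are electronic energies in the gas phase; both levels are asked on one set of geometries, optimised at B3LYP-D3(BJ)/def2-SVP; either member's barrier starts from the separated molecules; gaps of 1.0 kcal/mol or less are left uncalled. The members are compared by their exo transition states, and the endo ones are left out. At B3LYP/def2-SVP, the bromo member has a barrier of 31.7 kcal/mol and the hydrogen member one of 30.5 kcal/mol, a gap of 1.2 kcal/mol with the hydrogen member as the lower. At B3LYP-D3(BJ)/def2-SVP one finds a barrier of 22.0 kcal/mol for the bromo member and of 22.8 kcal/mol for the hydrogen member; with 0.8 kcal/mol between the two, the barriers are too close to call. The bromo member's barrier moves by -9.7 kcal/mol from B3LYP/def2-SVP to B3LYP-D3(BJ)/def2-SVP, the hydrogen member's by -7.7 kcal/mol; the hydrogen member's barrier less the bromo member's makes a gap of -1.2 kcal/mol before the change and of +0.8 kcal/mol after, a move of 2.0 kcal/mol. Across 509 counted pairs of 516 reactions in this class, barriers move by 7.2 kcal/mol in the median, gaps by 0.3 kcal/mol, each taken without its sign; in eight of ten pairs the gap moves by 0.8 kcal/mol at most; of the 349 pairs whose gap is called at B3LYP/def2-SVP, the order is kept at B3LYP-D3(BJ)/def2-SVP by 322, turned round by 2 and too close to call for 25; the count holds this pair too. With a further pair of the class in view, carry the gap over from B3LYP/def2-SVP to B3LYP-D3(BJ)/def2-SVP unchanged and allow 0.8 kcal/mol, which covers eight cases of ten; a single barrier is another matter: its median move, 7.2 kcal/mol, is at least twice the gap's, 0.3 kcal/mol; what is counted is how the change of level carries through a pair, not the error of either level. Worked on this pair: a move of 2.0 kcal/mol, beyond the 0.8 kcal/mol that eight of ten keep; the pair's order, called at B3LYP/def2-SVP, comes too close to call at B3LYP-D3(BJ)/def2-SVP.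

How often such an estimate holds was counted on some computed cases of the class; for further cases it may hold less often.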